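Bonds to make and break, read off `C/[N+:8]([CH2-:5])=[CH:4]\C#N.C/[CH:2]=[CH:7]/C#N>>C[N:8]1[CH2:5][C@H:2](C)[C@@H:7](C#N)[C@H:4]1C#N`: C4-C7 and C5-C2 form, C7-C2 drops to a single bond, and none of the drawn bonds breaks outright.

As drawn, from left to right, this step is a 1,3-dipolar cycloaddition of an azomethine ylide to an alkene.

The ylide is a chain of three atoms: C5, N8 and C4. C5 is a methylene end with a formal minus charge. N8 has a formal plus charge, carries a methyl group and is double-bonded to C4, which bears one hydrogen and a cyano group. In the alkene, C2 and C7 are the double-bond carbons, each with one hydrogen: C2 bears a methyl group, C7 a cyano group, and these two groups stand trans as drawn.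

The product is a neutral five-membered ring of N8, C5, C2, C7 and C4, a pyrrolidine. Neither formal charge remains, and the ylide's carbon-nitrogen double bond is a single bond in the ring. The two cyano groups stand on adjacent ring atoms, C7 and C4, and the methyl-bearing C2 is the ring neighbour of C7 on the other side. C2, C7 and C4 are stereocentres, and C5 is a ring methylene.

Only the level of the energy changes: the geometries are those of B3LYP-D3(BJ)/def2-SVP; by reaction energy is meant the difference between the separate, relaxed molecules of the two sides; electronic energies in the gas phase are used throughout.

The reaction energy of this step is -51.8 kcal/mol at B3LYP-D3(BJ)/def2-SVP, -60.3 kcal/mol at ωB97M-V/def2-TZVP: the reaction energy shifts by -8.5 kcal/mol.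

Among the 449 steps counted for this class, the same change of level shifts the reaction energy by -6.9 kcal/mol in the median, by -8.5 kcal/mol to -5.0 kcal/mol in eight of ten; this step is among those counted and lies at the lower end of that span.

Given a further step of the class, the class's rule gives its reaction energy at ωB97M-V/def2-TZVP as the one at B3LYP-D3(BJ)/def2-SVP less 6.9 kcal/mol, give or take 1.9 kcal/mol, that span's farthest reach from its median; such a margin covers the move from one level to the other and says nothing of the error left at the second.

This step by the rule: -51.8 kcal/mol less 6.9 kcal/mol comes to -58.7 kcal/mol; at ωB97M-V/def2-TZVP the calculation gives -60.3 kcal/mol; 1.6 kcal/mol apart, inside the margin.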